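I start with the drawing: `C1C[N+:8]([O-:4])=[CH:6]C1.FC(F)(F)[N:9]=[CH2:5]>>FC(F)(F)[N:9]1[O:4][N:8]2CCC[C@H:6]2[CH2:5]1`. The ring on the left has five atoms. In it, O4 sits on N8 and carries the formal negative charge, N8 carries the formal positive charge, and N8 is double-bonded to C6, which bears one hydrogen. The other molecule has the trifluoromethyl group on N9, and N9 is double-bonded to C5, a methylene end.

Now the right-hand side. C6-C5 forms. O4-N9 forms. C6-N8 drops to a single bond. C5-N9 drops to a single bond.

The step drawn here, read from left to right, is a 1,3-dipolar cycloaddition of a nitrone to an imine. This way round is computed here as a rival to the other one; whether partners of these two kinds take it in an experiment is not said here.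

I follow the endo transition state. It is one saddle point, and I can quote its barrier in several ways. From which zero do I count? What becomes of the number when I change the level on the same geometries? What does a continuum medium do to it? I settle my terms now: unless something else is named, an energy here is an electronic energy at ωB97M-V/def2-TZVP on geometries from B3LYP-D3(BJ)/def2-SVP in the gas phase, and a barrier is counted from the separated molecules.

I commit to one number as my reference. The calculation gives a barrier of 15.6 kcal/mol in electronic energy above the separated molecules at ωB97M-V/def2-TZVP//B3LYP-D3(BJ)/def2-SVP in the gas phase.

Now the zero. The two partners can also lie together as a complex, and that minimum is a starting point of its own. The same saddle point then carries a barrier of 25.2 kcal/mol in electronic energy above the complex of the two partners at ωB97M-V/def2-TZVP//B3LYP-D3(BJ)/def2-SVP in the gas phase. How far apart do the two zeros lie? Counted from the complex of the two partners the barrier in electronic energy at B3LYP-D3(BJ)/def2-SVP in the gas phase is 12.7 kcal/mol higher than counted from the separated molecules. One caution: in a basis of this size each partner borrows the other's basis functions once the two are close, which lowers the complex and the transition state by a few kcal/mol against the separated molecules (basis-set superposition).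

I keep that gap in mind and turn to the level. The geometries stay fixed, and only the energy evaluation changes. The barrier in electronic energy above the separated molecules in the gas phase, always with the saddle point and the minima on both sides as optimised at B3LYP-D3(BJ)/def2-SVP, comes to 7.9 kcal/mol at B3LYP-D3(BJ)/def2-SVP, 8.3 kcal/mol at B3LYP-D3(BJ)/6-31G(d), 14.1 kcal/mol at M06-2X/6-311+G(d,p) and 15.6 kcal/mol at ωB97M-V/def2-TZVP. Next I set each new level against the geometry's own. Set against B3LYP-D3(BJ)/def2-SVP, B3LYP-D3(BJ)/6-31G(d)//B3LYP-D3(BJ)/def2-SVP moves the barrier, counted from the separated molecules, by 0.4 kcal/mol, which counts as about the same, both in electronic energy in the gas phase. Set against B3LYP-D3(BJ)/def2-SVP, M06-2X/6-311+G(d,p)//B3LYP-D3(BJ)/def2-SVP raises the barrier, counted from the separated molecules, by 6.2 kcal/mol, both in electronic energy in the gas phase.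

Solvent comes last, with two continuum models for each of two solvents. Going from the gas phase to a conductor-like polarizable continuum model of toluene at B3LYP-D3(BJ)/def2-SVP, in electronic energy, moves the barrier, counted from the separated molecules, by 0.2 kcal/mol, which counts as about the same, and going from the gas phase to the SMD (solvation model based on density) continuum model of toluene at B3LYP-D3(BJ)/def2-SVP, in electronic energy, moves the barrier, counted from the separated molecules, by 0.8 kcal/mol, which counts as about the same. Going from the gas phase to a conductor-like polarizable continuum model of acetonitrile at B3LYP-D3(BJ)/def2-SVP, in electronic energy, moves the barrier, counted from the separated molecules, by 0.5 kcal/mol, which counts as about the same, and going from the gas phase to the SMD (solvation model based on density) continuum model of acetonitrile at B3LYP-D3(BJ)/def2-SVP, in electronic energy, lowers the barrier, counted from the separated molecules, by 2.5 kcal/mol.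

Where does the step lead? The step comes with a reaction energy of 15.0 kcal/mol in electronic energy between the minima at the two ends of the path at B3LYP-D3(BJ)/def2-SVP in the gas phase. It also comes with a reaction energy of 10.0 kcal/mol in electronic energy between the minima at the two ends of the path at ωB97M-V/def2-TZVP//B3LYP-D3(BJ)/def2-SVP in the gas phase.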